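`O=[N+]([O-])[C@@H:8]1[CH:4]=[CH:2][CH2:1][S:5]1(=O)=O>>O=[N+]([O-])/[CH:8]=[CH:4]/[CH:2]=[CH2:1].O=[S:5]=O`

`CC(C)(C)[C@@H:8]1[CH:4]=[CH:2][CH2:1][S:5]1(=O)=O>>CC(C)(C)/[CH:8]=[CH:4]/[CH:2]=[CH2:1].O=[S:5]=O`

As drawn, from left to right, either reaction is a cheletropic loss of sulfur dioxide from a 3-sulfolene to a diene.

One swap separates the two structures: the nitro member has a nitro group on C8, the tert-butyl member a tert-butyl group on that same carbon. Note to self: the rest of the drawing is identical in the two reactions. Each reactant is a five-membered ring of one sulfur and four carbons. Going round it: S5, C8, C4, C2, C1, and back to S5. S5 carries two oxygens, C4 and C2 share the ring double bond, and C1 is a methylene carbon. C8 is a stereocentre, bearing one hydrogen and the varied group.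

Two bonds break, C8-S5 and C1-S5, and no new bond forms between atoms that were unbonded. The ring opens and S5 leaves with its two oxygens as sulfur dioxide. In the carbon chain, C8-C4 rises to a double bond, C2-C1 rises to a double bond, and C4-C2 drops to a single bond. The varied group therefore sits directly on a reacting atom: C8 loses its bond to S5. It stays on C8, which is an end of the open-chain diene product; C1 is the diene's other end, a methylene end.

The numbers compared are electronic energies at B3LYP-D3(BJ)/def2-SVP; no structure is optimised anew in the solvent model: the geometries are the gas-phase ones; both members' barriers are counted from the reactant at its lowest located minimum; a gap is called only where it is larger than 1.0 kcal/mol.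

The nitro member comes to a barrier of 17.3 kcal/mol in the gas phase, the tert-butyl member to one of 18.3 kcal/mol: 1.0 kcal/mol apart, and so too close to call.

The nitro member's barrier stands at 17.3 kcal/mol and the tert-butyl member's at 18.8 kcal/mol in a conductor-like polarizable continuum model of toluene; between the two lies a gap of 1.5 kcal/mol, the nitro member being the lower.

Going from the gas phase to the conductor-like model of toluene, the barrier of the nitro member moves by 0.0 kcal/mol, that of the tert-butyl member by +0.5 kcal/mol; the tert-butyl member's barrier less the nitro member's makes a gap of +1.0 kcal/mol before the change and of +1.5 kcal/mol after, a move of 0.5 kcal/mol.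

With 397 pairs of 293 reactions of this class counted, the sizes of the moves have these medians: 0.6 kcal/mol for a barrier, 0.4 kcal/mol for a gap; for eight of ten gaps the move is 0.8 kcal/mol or less; where the gap is called in the gas phase, in 225 pairs, the order holds in the conductor-like model of toluene in 197, turns in none and is too close to call in 28; this pair is among those counted.

Should a further pair of this class come up, the gap in the conductor-like model of toluene is estimated as the gap in the gas phase, plus or minus 0.8 kcal/mol in eight cases of ten; a barrier by itself moves by 0.6 kcal/mol in the median, more than a gap (0.4 kcal/mol) but less than twice as far; what is counted is what the change of medium does to a pair's gap, not the error of the continuum model.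

The gap of this pair moves by 0.5 kcal/mol, which lies within the 0.8 kcal/mol that covers eight cases of ten; too close to call in the gas phase, the pair's order is called in the conductor-like model of toluene: the nitro member has the lower barrier.

How often such an estimate holds was counted on some computed cases of the class; for further cases it may hold less often.

B3LYP-D3(BJ)/def2-SVP puts the gas-phase barriers too low: on the same geometries ωB97M-V/def2-TZVP gives 30.7 kcal/mol for the nitro member and 31.0 kcal/mol for the tert-butyl member.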